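The reaction `O=C([CH:3]=[O:6])[CH:2]([C:7](=O)O)[NH2:8]>>[H]/[N:8]=[CH:2]/C(=O)[CH:3]([OH:6])[C:7](=O)O` starts from `[NH2:8][CH:2]([C:7](=O)O)C(=O)[CH:3]=[O:6]`, in which an unlabelled ketone carbon links two reacting centres: the aldehyde carbon C3, double-bonded to O6, and the saturated carbon C2, which carries the amino nitrogen N8 and the carboxylic acid carbon C7. In this step a carbon-carbon bond forms, a hydrogen-oxygen bond forms, a carbon-carbon bond breaks, a hydrogen-nitrogen bond breaks, a carbon-nitrogen single bond becomes a double bond and a carbon-oxygen double bond becomes a single bond; the steps of its class, steps that start from one molecule, taken from a public data set and computed anew, all share this pattern of bonds between the same elements. The class takes in which changing bonds share an atom and leaves out all else in a structure; in size the members go up to 10 non-hydrogen atoms. The reactant is an amino acid with a four-carbon chain that runs from C7 through C2 and the ketone carbon to C3. Each of C2 and C3 carries one hydrogen, N8 carries two hydrogens, of which H8 is one, and C7 carries a carbonyl oxygen and a hydroxyl group, neither of them labelled. H8 passes from nitrogen to oxygen: N8-H8 breaks and O6-H8 forms. The carboxylic acid group passes from C2 to C3 through its carbon: C2-C7 breaks and C7-C3 forms. C2-N8 rises to a double bond, and C3-O6 drops to a single bond. At the saddle point the reacting atoms C2, C7, C3, O6, H8 and N8 form a ring of six atoms. The product `[H]/[N:8]=[CH:2]/C(=O)[CH:3]([OH:6])[C:7](=O)O` is new in two places: C2 bears N8 as an imine nitrogen with one hydrogen, and C3 bears a hydroxyl group through O6 and the carboxylic acid group through C7. Barriers from the minimum at the reactant end of the path, in electronic energy, in the gas phase, on geometries optimised at B3LYP-D3(BJ)/def2-SVP. The barrier of this step: 48.5 kcal/mol at B3LYP-D3(BJ)/def2-SVP; 55.5 kcal/mol at ωB97M-V/def2-TZVP; the move, +7.0 kcal/mol. For that change the class's median is +4.8 kcal/mol over 60 steps computed alike; eight of ten lie between +2.3 kcal/mol and +8.0 kcal/mol; this step lies inside that span. For a next step computed alike expect the barrier at ωB97M-V/def2-TZVP within 3.2 kcal/mol of its barrier at B3LYP-D3(BJ)/def2-SVP plus the class's median: it held in eight of ten or more of these steps. Left as it stands, this step's 48.5 kcal/mol at B3LYP-D3(BJ)/def2-SVP lies 7.0 kcal/mol from its barrier at ωB97M-V/def2-TZVP; once the median is added the distance is 2.2 kcal/mol (the sum: 53.3 kcal/mol): within the allowance. The 60 steps counted include this step.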